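One bond has to be made in `FC(F)(F)Oc1cn[c:9]([N:5]=[N+:3]=[N-:7])[n:1]c1>>FC(F)(F)Oc1cn[c:9]2[n:5][n:3][n:7][n:1]2c1`, N1-N7, and no bond has to be broken outright. C9-N5, drawn as a single bond in the reactant, gains double-bond character. N3-N7, drawn as a double bond at the end of the azide group, gives up double-bond character as it enters the new ring, and so does N3-N5. The reactant is a pyrimidine with the azide group on C9 and a trifluoromethoxy group para to C9. C9 stands between two ring nitrogens, and one of them is N1, which bears no substituent and has two ring bonds. The azide chain runs from C9 through N5 and N3 to the terminal N7, and as drawn N3 carries a formal positive charge and N7 a formal negative one. N7 lies three bonds from C9 and N1 lies one bond from it, so a link between N1 and N7 closes a ring through C9. The product has no formal charges as drawn. It holds a five-membered tetrazole ring, made of one carbon and four nitrogens, fused to the six-membered pyrimidine ring. N1 has become a fusion atom, bonded to C9, N7 and a ring carbon. No atom is gained or lost, so reactant and product are isomers, and the trifluoromethoxy group stays on its carbon throughout. The path between the two structures runs over one saddle point. How high does that saddle point stand above the azide?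

Each number in a solvent rests on single points at the gas-phase geometries, in electronic energy at B3LYP-D3(BJ)/def2-SVP, and is set against the gas phase; the barrier is counted from the minimum at the reactant end of the path; up to 0.5 kcal/mol counts as about the same. For this ring closure the calculation finds a barrier of 25.9 kcal/mol in the gas phase. For acetonitrile, the conductor-like model lowers the barrier by 2.0 kcal/mol; SMD lowers it by 3.0 kcal/mol. For toluene, the conductor-like model lowers the barrier by 1.0 kcal/mol; SMD lowers it by 1.6 kcal/mol. Of the two solvents in the conductor-like model, acetonitrile gives the lower barrier, by 1.0 kcal/mol. By charge is meant the IAO charge. The labelled atoms are, as drawn, the ring atoms C9 and N1 and the azide nitrogens N5, N3 and N7, and the bonds that change at them are N1-N7, which forms, C9-N5, which gains double-bond character, and N3-N7 and N3-N5, which give up double-bond character. The labelled atoms bear 0.39 e less charge, whatever its sign, at the transition state than at the reactant end of the path. Take 100 steps computed alike whose labelled atoms bear over 0.10 e less charge, signs aside, at the transition state: acetonitrile in the conductor-like model lowers the barrier in 31 of them, leaves it about the same in 36 and raises it in 33; this step is among the 31 with the lower barrier; in SMD acetonitrile lowers this step's barrier.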